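Begin with the ring of atoms in which the bonds change, five of them, all labelled in this reaction: `C1C[N+:1]([O-:7])=[CH:5]C1.c1ccc([C:6](c2ccccc2)=[S:4])cc1>>c1ccc([C:6]2(c3ccccc3)[O:7][N:1]3CCC[C@@H:5]3[S:4]2)cc1`.

The step drawn here, read from left to right, is a 1,3-dipolar cycloaddition of a nitrone to a thiocarbonyl group. The other way round in which these two partners could join is not computed here, so this calculation says nothing on which way round is preferred.

What are the two molecules on the left? The first is a nitrone, and its own five-membered ring contains N1 and C5, joined by a double bond. N1 bears the formal positive charge, and O7, bonded to N1, bears the formal negative charge. C5 carries one hydrogen. The second molecule is a thioketone: C6 is double-bonded to S4 and bears two phenyl rings.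

And what stands on the right? One molecule with no formal charges, a fused bicycle. The new five-membered ring contains N1, O7, C6, S4 and C5, and it shares the C5-N1 bond with the ring that came from the nitrone.

Which bonds are new? Two bonds form: C5-S4 joins the nitrone's carbon to the sulfur, and O7-C6 joins the nitrone's oxygen to the thiocarbonyl carbon. What is lost from the left side? C5-N1 drops to a single bond, and S4-C6 drops to a single bond. The formal charges on N1 and O7 are gone as well.

What do the reacting carbons look like in the product? C5 is a stereocentre, drawn in one configuration, with its hydrogen still in place. C6 bears its phenyl rings and is now bonded to both O7 and S4.

The level is B3LYP-D3(BJ)/def2-SVP in the gas phase, for geometries and harmonic frequencies too; a reaction energy here is the product side's energy less the reactant side's, taken between the separate, relaxed molecules of the two sides; the class is one in which two molecules become one; free energies are for ideal gases at 298.15 K, each species at 1 atm. This step has an electronic reaction energy of -19.5 kcal/mol; in free energy it stands at -4.0 kcal/mol: a correction of +15.5 kcal/mol. The entropy term alone comes to +13.7 kcal/mol: the product is one molecule where two moved and turned freely, and that motion is now vibration; the rest of the correction, +1.8 kcal/mol, is zero-point energy and thermal enthalpy. Taking every class together, over 22,021 computed steps in which two molecules become one, none larger than 28 non-hydrogen atoms, the median of the corrections is +18.1 kcal/mol and four in five fall between +16.1 kcal/mol and +19.7 kcal/mol; so a step of no known class is estimated by its electronic reaction energy plus 18.1 kcal/mol, with 2.0 kcal/mol as the margin. That count is mostly of cycloadditions, though, and a whole class of any kind can lie outside its margin, often at about 15 kcal/mol. +16.9 kcal/mol is the median correction of 40 counted steps of this one class; four in five of them lie from +15.8 kcal/mol to +17.7 kcal/mol; this step's own correction lies under that range. The finer rule puts the reaction energy in free energy of a further step of the class at its electronic reaction energy plus 16.9 kcal/mol, margin 1.1 kcal/mol, that range's farthest reach from its median; such a margin covers the correction alone and says nothing of how accurate either reaction energy is. For this step the count of molecules alone leads to -1.4 kcal/mol, the calculation to -4.0 kcal/mol: a gap of 2.6 kcal/mol, outside the count's margin of 2.0 kcal/mol. Worked with the class's median, -19.5 kcal/mol plus 16.9 kcal/mol comes to -2.6 kcal/mol, 1.4 kcal/mol from the computed -4.0 kcal/mol, outside the class's margin of 1.1 kcal/mol; of the two the class's rule lands nearer.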